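`C[c:6]1[n:7][n:3][n:1](-c2ccc(OC(F)(F)F)cc2)[n:2]1`

A methyl group sits on C6 of the tetrazole `C[c:6]1[n:7][n:3][n:1](-c2ccc(OC(F)(F)F)cc2)[n:2]1`, and N1 carries a benzene ring whose para position holds a trifluoromethoxy group. N2, N3 and N7 bear no substituent. The ring has five members, one carbon and four nitrogens, and runs C6, N7, N3, N1, N2 and back to C6. N1 is therefore flanked by N2 and N3, and C6 by N2 and N7.

The reaction as drawn is `C[c:6]1[n:7][n:3][n:1](-c2ccc(OC(F)(F)F)cc2)[n:2]1>>C[C:6]#[N+:2][N-:1]c1ccc(OC(F)(F)F)cc1.[N:7]#[N:3]`.

As drawn, from left to right, this step is a loss of dinitrogen from a 2,5-disubstituted tetrazole to a nitrile imine.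

Which atoms leave the ring? N3 and N7 do. They are neighbours in the ring, and they end up as the separate molecule `[N:7]#[N:3]`, which holds no other atom.

Which bonds tie that pair to the remaining atoms? There are two of them. C6-N7 joins N7 to the methyl-bearing carbon, and N1-N3 joins N3 to the aryl-bearing nitrogen. C6-N7 breaks and N1-N3 breaks, and no new bond joins atoms that were apart in the tetrazole.

What becomes of the bonds that stay? N3-N7 is a ring bond in the tetrazole and a triple bond as drawn in the departing molecule. C6-N2 is a ring bond in the tetrazole and a triple bond as drawn in the open chain `C[C:6]#[N+:2][N-:1]c1ccc(OC(F)(F)F)cc1`.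

What is new in that chain? The ring is gone. C6 now bears the methyl group and the triple bond to N2. N2 carries a formal positive charge, and N1 carries a formal negative charge along with the aryl group.

Electronic energies in the gas phase, barriers from the minimum at the reactant end of the path; both levels on geometries from B3LYP-D3(BJ)/def2-SVP.

+1.3 kcal/mol: by so much this step's barrier moves from M06-2X/def2-TZVP, 44.5 kcal/mol, to ωB97M-V/def2-TZVP, 45.8 kcal/mol.

Among the 40 steps of its class computed alike the median move is +1.3 kcal/mol; between +0.4 kcal/mol and +1.5 kcal/mol lie eight of ten: this step lies inside that span.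

A next step of this class computed alike: its barrier at M06-2X/def2-TZVP plus the class's median, give or take 0.9 kcal/mol, is what to expect at ωB97M-V/def2-TZVP: it held in eight of ten or more of these steps.

For this step the sum is 45.8 kcal/mol and the barrier at ωB97M-V/def2-TZVP 45.8 kcal/mol: 0.0 kcal/mol apart, within the allowance.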